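`[CH:1]#[N+:5][CH2-:6].N#CCOC(=O)[CH:7]=[CH2:8]`

Which bonds change when this ylide meets this alkene, and what does the path look like?

Let us take it slowly, with the two bonds that have to be made, C1-C7 and C6-C8, in the reaction as drawn: `[CH:1]#[N+:5][CH2-:6].N#CCOC(=O)[CH:7]=[CH2:8]>>N#CCOC(=O)[C@@H:7]1[CH:1]=[N:5][CH2:6][CH2:8]1`. Nothing is drawn as breaking, C1-N5 drops from a triple to a double bond, and C7-C8 drops to a single bond. As drawn, from left to right, this step is a 1,3-dipolar cycloaddition of a nitrile ylide to an alkene.

Read the two partners one at a time. In `[CH:1]#[N+:5][CH2-:6]`, C1 is the carbon at the triple bond to N5, and it bears one hydrogen. N5 carries the positive formal charge, and C6, a methylene end, carries the negative one. In `N#CCOC(=O)[CH:7]=[CH2:8]`, C7 and C8 are the alkene carbons. C8 is a methylene end too, and C7 bears the ester group, whose oxygen is joined through a methylene to the cyano group. So C1 joins C7, C6 joins C8, and a ring closes through N5. Going round it in the drawing, we pass N5, C6, C8, C7, C1 and come back to N5. The product as drawn, `N#CCOC(=O)[C@@H]1C=NCC1`, holds a five-membered ring with one nitrogen in it and carries no formal charges.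

Now walk along the path from the reactant end. What follows is electronic energy at B3LYP-D3(BJ)/def2-SVP in the gas phase, with each barrier counted from the complex of the two partners, wherever nothing else is named. Bond orders are Wiberg bond orders in the IAO basis. The atoms to watch are C1 and C7, and also C6 and C8. 26% of the way along the stretch of the path in which the bonds change, the electronic energy at B3LYP-D3(BJ)/def2-SVP in the gas phase lies 3.8 kcal/mol above the complex of the two partners; C1-C7 measures 2.60 Å (bond order 0.13), C6-C8 measures 2.43 Å (0.23).

Where does the transition state lie? The transition state lies at 31% of the stretch of the path in which the bonds change. How far have the bond changes come at the transition state? Judged by how far the bond changes have come at the transition state, 22% on average (under 40% early, over 60% late), the transition state is early; the per cent of the stretch says where it lies on the way, which is another measure. The transition state is s-cis: the oxygen of the carbonyl group on C7 stands on the same side of its bond to C7 as the double bond C7-C8.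

How high is that point? The calculation gives a 4.0 kcal/mol barrier at B3LYP-D3(BJ)/def2-SVP in the gas phase, in electronic energy, above the complex of the two partners, alongside a 5.5 kcal/mol barrier at ωB97M-V/def2-TZVP//B3LYP-D3(BJ)/def2-SVP in the gas phase, in electronic energy, above the complex of the two partners. The path runs in one stage.

Next, return to the two new bonds, C1-C7 and C6-C8. 97% of the way along the stretch of the path in which the bonds change, the electronic energy at B3LYP-D3(BJ)/def2-SVP in the gas phase lies 50.3 kcal/mol below the complex of the two partners; C1-C7 measures 1.73 Å (bond order 0.85), C6-C8 measures 1.58 Å (0.97). From the point at 97% of that stretch the energy has 10.5 kcal/mol yet to fall to the minimum at the product end of the path. The step has a reaction energy of -60.8 kcal/mol at B3LYP-D3(BJ)/def2-SVP in the gas phase, in electronic energy, between the minima at the two ends of the path. For steps of this kind the more reliable ωB97M-V/def2-TZVP puts the reaction energy about 8 kcal/mol lower than B3LYP-D3(BJ)/def2-SVP does, which would make it about -69 kcal/mol for this step.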